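Notes to self on this cycloaddition, starting from the drawings. The diene `CS(=O)(=O)[C:5]([CH:9]=[CH2:3])=[CH2:6]` carries a methylsulfonyl group on the inner carbon C5; its two methylene ends are C3 and C6, and C9 is the other inner carbon. The partner `O=C1OC[CH:7]=[CH:1]1` is a five-membered unsaturated lactone, where C1 sits next to the carbonyl carbon and C7 next to the ring methylene that leads to the oxygen. C3-C1 forms and C6-C7 forms. C9-C5 rises to a double bond, while C3-C9, C5-C6 and C1-C7 each drop to a single bond. The product is `CS(=O)(=O)C1=CC[C@@H]2C(=O)OC[C@@H]2C1`, with the lactone ring kept. At the transition state the reacting atoms form a ring of six atoms, and the shape is exo.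

Before any number, the estimate made from the structures alone. The forecaster reasoned that the sulfonyl group takes electron density out of the diene. It thought that the lactone double bond is electron-poor as well, so the pairing should be a poor one and the barrier should lie above that of a simple diene with an acrylate. For the reaction energy, the forecaster argued that two new sigma bonds should outweigh the two pi bonds given up.

Now the convention for the energies: unless something else is named, an energy here is an electronic energy at ωB97M-V/def2-TZVP on geometries from B3LYP-D3(BJ)/def2-SVP in the gas phase, and a barrier is counted from the separated molecules. For this saddle point the calculation gives a barrier of 17.2 kcal/mol in electronic energy above the separated molecules at ωB97M-V/def2-TZVP//B3LYP-D3(BJ)/def2-SVP in the gas phase. On the height of the climb, the blind forecast of 27.0 kcal/mol for the barrier in electronic energy above the separated molecules at ωB97M-V/def2-TZVP//B3LYP-D3(BJ)/def2-SVP in the gas phase lies 9.8 kcal/mol over the calculated value. The blind forecast of -36.0 kcal/mol for the reaction energy in electronic energy between the separate, relaxed molecules of the two sides at ωB97M-V/def2-TZVP//B3LYP-D3(BJ)/def2-SVP in the gas phase lies 12.0 kcal/mol over the calculated value.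

That is one way to quote the barrier, and the same geometries were also evaluated with other methods: with the saddle point and the minima on both sides kept as optimised at B3LYP-D3(BJ)/def2-SVP, the barrier in electronic energy above the separated molecules in the gas phase comes to 10.6 kcal/mol at B3LYP-D3(BJ)/def2-SVP, 10.4 kcal/mol at B3LYP-D3(BJ)/6-31G(d), 8.9 kcal/mol at PBE0-D3(BJ)/def2-SVP, 11.7 kcal/mol at PBE0-D3(BJ)/def2-TZVP and 17.2 kcal/mol at ωB97M-V/def2-TZVP. Measured against the geometry's own method, going from B3LYP-D3(BJ)/def2-SVP to B3LYP-D3(BJ)/6-31G(d)//B3LYP-D3(BJ)/def2-SVP, in electronic energy in the gas phase, moves the barrier, counted from the separated molecules, by 0.2 kcal/mol, which counts as about the same. With the other functional in the same basis, going from B3LYP-D3(BJ)/def2-SVP to PBE0-D3(BJ)/def2-SVP//B3LYP-D3(BJ)/def2-SVP, in electronic energy in the gas phase, lowers the barrier, counted from the separated molecules, by 1.7 kcal/mol. Finally, going from B3LYP-D3(BJ)/def2-SVP to PBE0-D3(BJ)/def2-TZVP//B3LYP-D3(BJ)/def2-SVP, in electronic energy in the gas phase, raises the barrier, counted from the separated molecules, by 1.1 kcal/mol.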